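`Cl[C:4]([CH2:6][O:8][CH:9]=[CH2:7])=[CH2:2]`

Student: How far does the barrier of this rearrangement differ from one level of theory to another?

Tutor: Let us begin with the bonds. C7-C2 forms and O8-C6 breaks, and that is the whole of the making and breaking. The starting molecule is `Cl[C:4]([CH2:6][O:8][CH:9]=[CH2:7])=[CH2:2]`: a methylene group, C6, links the oxygen O8 to the carbon C4, which carries the chlorine and is doubly bonded to the methylene end C2. On the other side of O8 stands the vinyl group, C9 doubly bonded to C7. Around the two changing bonds the double bonds are redrawn. C9-O8 rises to a double bond, which gives the aldehyde group of the product. C6-C4 rises to a double bond. C7-C9 drops to a single bond, and C4-C2 drops to a single bond. What comes out is `Cl[C:4](=[CH2:6])[CH2:2][CH2:7][CH:9]=[O:8]`, with the chlorine still on C4.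

At the saddle point the reacting atoms form a ring of six atoms, in a boat shape. That saddle point and the minima on both sides of it were optimised at B3LYP-D3(BJ)/def2-SVP; every other level enters as a single point on those structures.

Now your question can be put sharply. What does going from the level of the geometries to each of the other levels do to the barrier? And how high is the barrier at each of them? To speak of energies we need a convention: barriers are counted from the reactant at its lowest located minimum; unless something else is named they are given in electronic energy, in the gas phase, at B3LYP-D3(BJ)/def2-SVP.

I take the shifts one by one, starting with the same functional name and the other basis set: set against B3LYP-D3(BJ)/def2-SVP, B3LYP-D3(BJ)/def2-TZVP//B3LYP-D3(BJ)/def2-SVP lowers the barrier, counted from the reactant at its lowest located minimum, by 1.6 kcal/mol, both in electronic energy in the gas phase. Next in the row of names, set against B3LYP-D3(BJ)/def2-SVP, M06-2X/def2-SVP//B3LYP-D3(BJ)/def2-SVP raises the barrier, counted from the reactant at its lowest located minimum, by 7.8 kcal/mol, both in electronic energy in the gas phase. Then, set against B3LYP-D3(BJ)/def2-SVP, ωB97M-V/def2-SVP//B3LYP-D3(BJ)/def2-SVP raises the barrier, counted from the reactant at its lowest located minimum, by 6.8 kcal/mol, both in electronic energy in the gas phase. And for the remaining level, set against B3LYP-D3(BJ)/def2-SVP, ωB97X-D/def2-SVP//B3LYP-D3(BJ)/def2-SVP raises the barrier, counted from the reactant at its lowest located minimum, by 6.7 kcal/mol, both in electronic energy in the gas phase.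

With the shifts in hand, here are the heights themselves in the same order of levels: the barrier in electronic energy above the reactant at its lowest located minimum in the gas phase, always with the saddle point and the minima on both sides as optimised at B3LYP-D3(BJ)/def2-SVP, comes to 31.8 kcal/mol at B3LYP-D3(BJ)/def2-SVP, 30.2 kcal/mol at B3LYP-D3(BJ)/def2-TZVP, 39.6 kcal/mol at M06-2X/def2-SVP, 38.7 kcal/mol at ωB97M-V/def2-SVP and 38.5 kcal/mol at ωB97X-D/def2-SVP.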